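`C[C:2]#[CH:3].C1COC([S:7][OH:4])O1>>C[C:2](=[CH2:3])[S@:7](C1OCCO1)=[O:4]`

`C[C:2]#[CH:3].C1CCC([S:7][OH:4])C1>>C[C:2](=[CH2:3])[S@:7](C1CCCC1)=[O:4]`

As drawn, from left to right, either reaction is a syn addition of a sulfenic acid to an alkyne over five centres, giving the vinyl sulfoxide.

Both reactions share the same alkyne, propyne, whose terminal carbon C3 carries one hydrogen and whose internal carbon C2 carries the methyl group. Both also share the reacting unit of the second molecule, a sulfenic acid in which sulfur S7 is bonded to oxygen O4, and O4 carries the hydrogen H4. In both reactions H4 passes from O4 to C3: the O4-H4 bond breaks and the C3-H4 bond forms. A further new bond is C2-S7, which joins the sulfur to the internal alkyne carbon. C3-C2, drawn triple in propyne, is drawn double in the product. The sulfur-oxygen bond stays in place, drawn single in the acid and double in the product. The one group that is changed is the ring bonded to S7, an atom that gains a bond. In the 1,3-dioxolan-2-yl member, S7 is attached to the ring carbon between the two oxygens of a five-membered ring; in the cyclopentyl member, it is attached to a carbon of a five-membered ring of carbons alone. Each product is a sulfoxide in which S7 carries O4, its ring and C2, and C2 carries the methyl group and a terminal methylene, C3.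

At 1.0 kcal/mol or less a gap counts as too close to call; the geometries come from B3LYP-D3(BJ)/def2-SVP for both levels; the kind of energy and the medium stay the same throughout: electronic energy, in the gas phase; either member's barrier starts from the separated molecules. For the 1,3-dioxolan-2-yl member the barrier at B3LYP-D3(BJ)/def2-SVP is 8.4 kcal/mol, for the cyclopentyl member it is 7.5 kcal/mol: the two lie 0.9 kcal/mol apart, too close to call. At B3LYP-D3(BJ)/def2-TZVP the barrier is 10.4 kcal/mol for the 1,3-dioxolan-2-yl member and 9.3 kcal/mol for the cyclopentyl member; the cyclopentyl member's is the lower by 1.1 kcal/mol. Set against B3LYP-D3(BJ)/def2-SVP, B3LYP-D3(BJ)/def2-TZVP moves the 1,3-dioxolan-2-yl member's barrier by +2.0 kcal/mol and the cyclopentyl member's by +1.8 kcal/mol; the cyclopentyl member's barrier less the 1,3-dioxolan-2-yl member's makes a gap of -0.9 kcal/mol before the change and of -1.1 kcal/mol after, a move of 0.2 kcal/mol. Taking the counted pairs of the class together, 212 pairs of 169 reactions, barriers move by 1.8 kcal/mol in the median, gaps by 0.3 kcal/mol, each taken without its sign; in eight of ten pairs the gap moves by 0.6 kcal/mol at most; the order that is called at B3LYP-D3(BJ)/def2-SVP, in 99 pairs, stands at B3LYP-D3(BJ)/def2-TZVP in 86, is turned round in none and is too close to call in 13; this pair is among those counted. Should a further pair of this class come up, take the gap at B3LYP-D3(BJ)/def2-SVP as the estimate of the gap at B3LYP-D3(BJ)/def2-TZVP, usually to within 0.6 kcal/mol; against a gap's 0.3 kcal/mol, a barrier's own median move is 1.8 kcal/mol: twice as much or more; these numbers leave aside how near either level comes to the truth. For this pair the gap's move is 0.2 kcal/mol: within the 0.6 kcal/mol that covers eight cases of ten; at B3LYP-D3(BJ)/def2-SVP the two are too close to call; at B3LYP-D3(BJ)/def2-TZVP the cyclopentyl member has the lower barrier.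

How often such an estimate holds was counted on some computed cases of the class; for further cases it may hold less often.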